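`[H]/N=[C:4](/[NH2:3])[CH2:7]C[C:8](C)=[O:9]`

At the saddle point the reacting atoms form a ring of six: H3, N3, C4, C7, C8 and O9. All the bonds that change run along this ring.

What does the molecule look like at the start? The reactant is `[H]/N=[C:4](/[NH2:3])[CH2:7]C[C:8](C)=[O:9]`. C4 carries the amino nitrogen N3 with its hydrogen H3, a second nitrogen by a double bond, and the methylene carbon C7. One further methylene group links C7 to the carbonyl carbon C8, which bears a methyl group and the oxygen O9.

Which bonds have to change to reach the products? C7-C4 breaks and N3-H3 breaks. C7-C8 forms and O9-H3 forms. C7 and C8 are already joined through the methylene group between them, so the new bond closes a carbocycle of three carbons. C8-O9 drops to a single bond, and C4-N3 rises to a double bond.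

What comes out? One product is `C[C:8]1([OH:9])C[CH2:7]1`, in which C8 holds the methyl group and the hydroxyl group made from O9 and the former H3. The other is `N=[C:4]=[NH:3]`, where C4 stands between two doubly bonded nitrogens.

On which footing do the energies stand? The saddle point and the minima on both sides of it were optimised at B3LYP-D3(BJ)/def2-SVP, and each of the other levels is a single point on those structures. For what comes next, unless something else is named, an energy here is an electronic energy at B3LYP-D3(BJ)/def2-SVP in the gas phase, and a barrier is counted from the minimum at the reactant end of the path.

How high is the barrier for trading two bonds for two others around this ring, and how does the number differ when another level is applied to the same structures? The shifts come before the barriers themselves.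

What happens when the dispersion term is left out and the basis set is kept? In that case, set against B3LYP-D3(BJ)/def2-SVP, B3LYP/def2-SVP//B3LYP-D3(BJ)/def2-SVP moves the barrier, counted from the minimum at the reactant end of the path, by 0.5 kcal/mol, which counts as about the same, both in electronic energy in the gas phase.

What does the calculation give with the first of the two levels that use another basis set? Here, set against B3LYP-D3(BJ)/def2-SVP, M06-2X/def2-TZVP//B3LYP-D3(BJ)/def2-SVP raises the barrier, counted from the minimum at the reactant end of the path, by 3.0 kcal/mol, both in electronic energy in the gas phase.

And with the second of them? For this one, set against B3LYP-D3(BJ)/def2-SVP, ωB97M-V/def2-TZVP//B3LYP-D3(BJ)/def2-SVP raises the barrier, counted from the minimum at the reactant end of the path, by 5.9 kcal/mol, both in electronic energy in the gas phase.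

Where do the barriers themselves stand, taken in the same order of levels? In the computed energies, with the saddle point and the minima on both sides kept as optimised at B3LYP-D3(BJ)/def2-SVP, the barrier in electronic energy above the minimum at the reactant end of the path in the gas phase comes to 86.1 kcal/mol at B3LYP-D3(BJ)/def2-SVP, 86.6 kcal/mol at B3LYP/def2-SVP, 89.2 kcal/mol at M06-2X/def2-TZVP and 92.1 kcal/mol at ωB97M-V/def2-TZVP.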